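Groups on the reacting atoms, read straight off the drawing `CC[C:8]#[N+:7][S-:9].COC(=O)[C:5]#[C:3]C(F)(F)F>>CC[c:8]1[n:7][s:9][c:5](C(=O)OC)[c:3]1C(F)(F)F`: an ethyl group on C8, a methyl ester group on C5, a trifluoromethyl group on C3, while S9 is bound to N7 alone. The step drawn here, read from left to right, is a 1,3-dipolar cycloaddition of a nitrile sulfide to an alkyne.

The nitrile sulfide, `CC[C:8]#[N+:7][S-:9]`, is a chain of three reacting atoms: C8 is triple-bonded to N7, and N7 is single-bonded to S9. N7 bears the formal plus charge and S9 the formal minus charge. C8 holds the methylene carbon of the ethyl group and carries no hydrogen.

The alkyne, `COC(=O)[C:5]#[C:3]C(F)(F)F`, has substituents on both ends of its triple bond, C3-C5. C5 holds the carbonyl carbon of the ester group, and the methyl sits on the ester's single-bonded oxygen. C3 holds the carbon with the three fluorines. Neither alkyne carbon has a hydrogen.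

Two new bonds join the ends of the two molecules: C8-C3 forms, and S9-C5 forms. As drawn, the carbon with the ethyl group pairs with the carbon with the trifluoromethyl group, and the sulfur pairs with the carbon with the ester group. No bond breaks. C8-N7 and C3-C5 both stay as links between their atoms, though neither is drawn triple any more.

The product, `CC[c:8]1[n:7][s:9][c:5](C(=O)OC)[c:3]1C(F)(F)F`, has a new five-membered ring with nitrogen and sulfur as neighbours, and it carries no formal charges. C8 now bears the ethyl group, C3 the trifluoromethyl group and C5 the ester group, with S9 bonded to N7 and C5.

Electronic energies in the gas phase, barriers from the complex of the two partners; both levels on geometries from B3LYP-D3(BJ)/def2-SVP. The two molecules first bind to a complex that lies 9.9 kcal/mol below them at B3LYP-D3(BJ)/def2-SVP; the saddle point lies above that complex and 1.5 kcal/mol below the separated molecules: hence the barriers here count from the complex. One caution: in a basis of this size each partner borrows the other's basis functions once the two are close, which lowers the complex and the transition state by a few kcal/mol against the separated molecules (basis-set superposition). This step's barrier reads 8.4 kcal/mol at B3LYP-D3(BJ)/def2-SVP and 10.9 kcal/mol at ωB97M-V/def2-TZVP, a move by +2.5 kcal/mol. That move has a median of +2.1 kcal/mol in its class (363 steps computed alike) and runs from +0.8 kcal/mol to +3.1 kcal/mol in eight of ten: this step lies inside that span. The barrier at B3LYP-D3(BJ)/def2-SVP with the class's median added came within 1.3 kcal/mol of the barrier at ωB97M-V/def2-TZVP in eight of ten or more of these steps: allow for as much on a next step of the class. For this step too the sum came within the allowance: 10.5 kcal/mol, 0.4 kcal/mol from its barrier at ωB97M-V/def2-TZVP; without the median added the miss is 2.5 kcal/mol; this step is itself among the 363 steps counted.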